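`C=[C:5]([C:8](C)=[O:6])[CH:3](C)C`

How does the isopropyl group get from carbon to oxygen in this ketone, and how high is the climb?

Start with what is drawn. C5 carries a methylene end through its double bond, and it is joined to C8 and to C3. C3 bears two methyl groups and one hydrogen. C8 bears one methyl group and the doubly bonded O6. As drawn, the reaction is `C=[C:5]([C:8](C)=[O:6])[CH:3](C)C>>C=[C:5]=[C:8](C)[O:6][CH:3](C)C`. C3-O6 forms and C3-C5 breaks. C8-O6 drops to a single bond, and C8-C5 rises to a double bond. At the transition state the reacting atoms C3, C5, C8 and O6 form a ring of four atoms.

From these structures the forecaster reasoned that the step should be strongly uphill, since the product would hold a cumulated diene and would trade the carbonyl double bond for a carbon-oxygen single bond. It argued that this alone should push the transition state toward the product side. The forecaster reasoned that a tight suprafacial shift of a saturated carbon would be disfavored, and that the migrating group would have to loosen before the new bond could form. It expected no real polar assistance from the structure, and it pictured a homolysis-like loosening of C3-C5 with recapture at oxygen. The forecaster expected the barrier to be set by that loosening. The forecaster expected C3-C5 to change before C3-O6, and it expected a late transition state with C3 nearly detached. It expected a distinct bond-forming stage on the descent, so the path should run in two stages.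

Now to the calculation. For the numbers that come, barriers are counted from the minimum at the reactant end of the path; unless something else is named they are given in electronic energy, in the gas phase, at B3LYP-D3(BJ)/def2-SVP. Bond orders are Wiberg bond orders in the IAO basis.

Take C3 and the two bonds that touch it, C3-C5 and C3-O6. 25% into the stretch of the path in which the bonds change, the electronic energy at B3LYP-D3(BJ)/def2-SVP in the gas phase stands at 69.6 kcal/mol above the minimum at the reactant end of the path; C3-O6 is 2.42 Å long (bond order 0.04), C3-C5 is 2.21 Å long (0.77).

Where does the transition state lie? The transition state lies at 56% of the stretch of the path in which the bonds change. The blind forecast that the transition state would be late does not hold: the two forming and breaking bonds have made 50% of their change in bond order at the transition state, on average: by that measure (under 40% early, over 60% late) it is central; where it lies on the way, in per cent of the stretch, is another measure.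

How high is the top of the path? With the energies of the second method, the climb comes out as a 98.4 kcal/mol barrier in electronic energy above the minimum at the reactant end of the path at ωB97M-V/def2-TZVP//B3LYP-D3(BJ)/def2-SVP in the gas phase. On the path itself the calculation gives a 92.8 kcal/mol barrier in electronic energy above the minimum at the reactant end of the path at B3LYP-D3(BJ)/def2-SVP in the gas phase. The blind forecast of 55.0 kcal/mol for the barrier in electronic energy above the minimum at the reactant end of the path at B3LYP-D3(BJ)/def2-SVP in the gas phase lies 37.8 kcal/mol under the calculated value.

Do C3-C5 and C3-O6 change together or one after the other? C3-C5 reaches half of its change at 48% of the stretch of the path in which the bonds change, and C3-O6 reaches half of its change at 65% of that stretch. The blind forecast that C3-C5 would change before C3-O6 along the path has the numbers leaning in its favor: they put C3-C5 ahead, though not by enough on every measure for a firm call.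

Now the shape of the profile. The forecast that the path would run in two stages does not hold: the path has a single stage.

Back to C3, this time with O6 in view. 97% into the stretch of the path in which the bonds change, the electronic energy at B3LYP-D3(BJ)/def2-SVP in the gas phase stands at 54.9 kcal/mol above the minimum at the reactant end of the path; C3-O6 is 1.65 Å long (bond order 0.80), C3-C5 is 2.64 Å long (0.01). The point at 97% of that stretch is not the path's end: its energy stands 24.1 kcal/mol above the minimum at the product end of the path. The calculation gives a 30.8 kcal/mol reaction energy in electronic energy between the minima at the two ends of the path at B3LYP-D3(BJ)/def2-SVP in the gas phase.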